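Student: In the reaction `[NH:7]=[CH2:6].C/[C:3](N)=[CH:8]/[CH3:5]>>C[C:3](N)([CH2:6][NH2:7])[CH:8]=[CH2:5]`, what happens along the path, bond by bond?

Tutor: Start with the ring of reacting atoms. Go round it: C3, C8, C5, H5, N7, C6, and back to C3. That is a ring of six atoms, and every bond that changes lies in it. One partner is `[NH:7]=[CH2:6]`, which brings C6 and N7. The other is `C/[C:3](N)=[CH:8]/[CH3:5]`, which brings C3, C8, C5 and the hydrogen H5 on C5. The product is `C[C:3](N)([CH2:6][NH2:7])[CH:8]=[CH2:5]`.

Now read the changes off the drawings. C3-C6 forms, and it joins the two molecules. H5-N7 forms as well, while C5-H5 breaks, so the hydrogen passes from carbon to nitrogen. Inside the ring, C3-C8 drops to a single bond, C5-C8 rises to a double bond, and C6-N7 drops to a single bond. C3 keeps its methyl group and its amino group throughout.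

That leaves the things a drawing cannot tell you. Where on the path does the transition state lie? Do the bonds change in one go or in separate stages? How far has each bond come at the top? And how high is the top?

Two conventions are needed for what comes next. On the bonds, the bond orders are of Wiberg's kind, in the IAO basis and the charges are IAO charges. On the energies, unless something else is named, an energy here is an electronic energy at B3LYP-D3(BJ)/def2-SVP in the gas phase, and a barrier is counted from the complex of the two partners.

Take the stages question, which concerns the whole path: along the path the bonds change in one stage.

Now go to the top of the profile and look at three things there: the gap between C3 and C6, and where H5 stands between C5 and N7. In the calculation, 42% into the stretch of the path in which the bonds change, the electronic energy at B3LYP-D3(BJ)/def2-SVP in the gas phase stands at 33.1 kcal/mol above the complex of the two partners; C3-C6 is 2.36 Å long (bond order 0.29), H5-N7 is 1.21 Å long (0.57), C5-H5 is 1.52 Å long (0.33). As for its location, the transition state comes at 42% of the stretch of the path in which the bonds change, and judged by how far the bond changes have come, the transition state is central.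

How do the three bonds compare at that point? For the hydrogen's two bonds, at the transition state, C5-H5 and H5-N7 are about equally far along. Against the carbon-carbon bond, at the transition state, C3-C6 is less advanced than H5-N7.

The height of this point is the barrier: the path's own level gives a 33.1 kcal/mol barrier in electronic energy above the complex of the two partners at B3LYP-D3(BJ)/def2-SVP in the gas phase. A single-point energy on the same geometry yields a 40.3 kcal/mol barrier in electronic energy above the complex of the two partners at ωB97M-V/def2-TZVP//B3LYP-D3(BJ)/def2-SVP in the gas phase.

Finally, move to the product end of the stretch and look at the same three distances once more, above all C3-C6. There the computed structure is this: 100% into the stretch of the path in which the bonds change, the electronic energy at B3LYP-D3(BJ)/def2-SVP in the gas phase stands at 8.0 kcal/mol above the complex of the two partners; C3-C6 is 1.76 Å long (bond order 0.83), H5-N7 is 1.02 Å long (0.91), C5-H5 is 2.33 Å long (0.02).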